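`COc1ccc(C2([S@H+:4][SiH2-:6])CC2)cc1`

Trust the drawing and nothing beyond it. A cyclopropane ring lies at the centre of the molecule, and one of its three carbons bears two substituents. One is an aryl ring with a methoxy group opposite the point of attachment. The other is S4. Read the reactant, `COc1ccc(C2([S@H+:4][SiH2-:6])CC2)cc1`, atom by atom: S4 holds that ring carbon, the hydrogen H4 and the silicon Si6, and it carries a formal positive charge. Si6 holds S4 and two hydrogens of its own, and it carries a formal negative charge.

Now the other side, `COc1ccc(C2([S:4][SiH3:6])CC2)cc1`: both formal charges are gone, S4 holds only the ring carbon and Si6, and Si6 carries three hydrogens, the former H4 among them. Nothing on the aryl ring or the cyclopropane differs between the two drawings. Two bonds change as drawn: Si6-H4 forms and S4-H4 breaks. The step drawn here, read from left to right, is a shift of a hydrogen from sulfur to silicon in the Lewis adduct of a silylene with a single thiol molecule, the second half of the insertion into the S-H bond, computed in the gas phase.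

The drawing gives no distance and no energy; those have to come from the calculation. A sceptic fixes the terms before accepting any number. Unless the sentence names something else, read every energy as electronic energy at B3LYP-D3(BJ)/def2-SVP in the gas phase and every barrier as measured from the minimum at the reactant end of the path. By bond order is meant the Wiberg bond order in the IAO basis.

Now H4, the one atom that changes its partner. On the climb, how far does H4 stand from each of its two neighbours? At 27% of the stretch of the path in which the bonds change, the electronic energy at B3LYP-D3(BJ)/def2-SVP in the gas phase is 12.3 kcal/mol above the minimum at the reactant end of the path, with Si6-H4 at 1.99 Å (bond order 0.18), S4-H4 at 1.40 Å (0.78).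

Where, then, does the transition state lie? The transition state is reached at 59% of the stretch of the path in which the bonds change. The path runs in one stage. And how far have the bond changes come at that saddle point? Judged by how far the bond changes have come at the transition state, 56% on average (under 40% early, over 60% late), the transition state is central; the per cent of the stretch says where it lies on the way, which is another measure.

How high must the system climb to reach it? The calculation gives a 14.0 kcal/mol barrier above the minimum at the reactant end of the path, in electronic energy at B3LYP-D3(BJ)/def2-SVP in the gas phase. A second level of theory on the same structures gives an 18.0 kcal/mol barrier above the minimum at the reactant end of the path, in electronic energy at ωB97M-V/def2-TZVP//B3LYP-D3(BJ)/def2-SVP in the gas phase.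

On the far side of that crest, how firmly does S4 still hold H4, and how firmly does Si6? At 71% of the stretch of the path in which the bonds change, the electronic energy at B3LYP-D3(BJ)/def2-SVP in the gas phase is 13.2 kcal/mol above the minimum at the reactant end of the path, with Si6-H4 at 1.58 Å (bond order 0.67), S4-H4 at 1.74 Å (0.30).

At 71% of that stretch the path is not yet at its end: the energy there lies 58.8 kcal/mol above the minimum at the product end of the path. The calculation finds a reaction energy of -45.6 kcal/mol between the minima at the two ends of the path, in electronic energy at B3LYP-D3(BJ)/def2-SVP in the gas phase.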